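`COC(=O)[C:9](C#N)=[N+:2]=[N-:3].CS[C:6]#[CH:8]`

The ring of atoms in which the bonds change runs through C9, N2, N3, C8 and C6, and the reaction as drawn is `COC(=O)[C:9](C#N)=[N+:2]=[N-:3].CS[C:6]#[CH:8]>>COC(=O)[C@@:9]1(C#N)[N:2]=[N:3][CH:8]=[C:6]1SC`. On the left stands the diazo compound `COC(=O)C(C#N)=[N+]=[N-]`, and beside it the alkyne `C#CSC`; on the right stands the single product `COC(=O)[C@@]1(C#N)N=NC=C1SC`. As drawn, from left to right, this step is a 1,3-dipolar cycloaddition of a diazo compound to an alkyne.

Start with the diazo compound. C9 is its carbon end, and it carries two groups besides the diazo unit: a methyl ester, joined through the ester's carbonyl carbon, and a cyano group, joined through its carbon. C9 bears no hydrogen. N2 is the inner nitrogen and carries the formal plus charge; N3 is the outer nitrogen and carries the formal minus charge. As drawn, C9 is double-bonded to N2, and N2 is double-bonded to N3.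

Now the alkyne. It is a small molecule of three carbons and one sulfur. C6 and C8 are joined by the triple bond, C6 bears a methylthio group through its sulfur, and C8, the end of the chain, bears a single hydrogen.

Two new bonds close the ring. C9-C6 forms, which joins the diazo carbon to the sulfur-bearing alkyne carbon. N3-C8 forms, which joins the outer nitrogen to the hydrogen-bearing alkyne carbon. C9-N2 drops to a single bond, and C6-C8 drops to a double bond. N2-N3 is drawn as a double bond on both sides of the arrow, and the formal charges on N2 and N3 are gone in the product. Nothing leaves: every atom of the two reactants ends up in the product.

Read round the product ring: C9, then N2, N3, C8, C6, and back to C9. This is a five-membered ring with two neighbouring nitrogens in it. C9 now has four different things on it: the ester, the cyano group, N2 and C6, and the product is drawn as one mirror form at that centre. C6 keeps the methylthio group and C8 keeps its hydrogen, and these two carbons are the ends of the ring's carbon-carbon double bond.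

At B3LYP-D3(BJ)/def2-SVP in the gas phase: electronic energies, counted from the complex of the two partners; a bond's progress is the share made of its change in Wiberg bond order between the path's two ends. 20.8 kcal/mol is the barrier, -36.9 kcal/mol the reaction energy. At the saddle point C9-C6 measures 2.35 Å (bond order 0.25) and N3-C8 measures 2.08 Å (bond order 0.36). 29%: so far, on the mean, the two forming bonds have come at the saddle point; over 233 steps of the class, computed alike, the median is 27%, and the middle eight tenths run from 23% to 30%: this step lies at the upper edge of that span, within a point of its end. Of these steps the half with a reaction energy of -44.0 kcal/mol or under has its saddle points at a median of 25%, the other half at 28%: in this class the bonds have come less far at the saddle points of the more downhill steps; this step is of the less downhill half. Beside two other classes computed alike, from the most downhill on, each with its median reaction energy and the median of how far the bonds have come at its saddle points: this step's own class, 233 steps: -44.0 kcal/mol, 27%; 209 steps of the kind a four-electron ring opening of a 2H-oxete: -27.6 kcal/mol, 48%; 128 steps of the kind a loss of dihydrogen from a five-membered ring (a 1,4-elimination across the ring): +10.1 kcal/mol, 47%. In this step's class the bonds have come within 4 points of the class's median in eight of ten or more of the steps: so much to allow for on a next step of the class; less far the more downhill that next step is.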